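Before any number, what could the forecaster see, and what stayed hidden from it? It had the structures, the bonds that change, the level and the medium, and what was asked. Every number of the calculation stayed out of its sight. The drawing itself comes first: `C[S@:3]([CH2:8][C:2](c1cccc([N+](=O)[O-])c1)=[CH2:5])=[O:7]>>C[S:3][O:7][CH2:5][C:2](c1cccc([N+](=O)[O-])c1)=[CH2:8]`. The step drawn here, read from left to right, is a [2,3]-sigmatropic rearrangement of an allylic sulfoxide or selenoxide (the Mislow-Evans type).

What can be read from it? In the reactant, S3 carries a methyl group, O7 and the methylene carbon C8. C8 is joined to C2, and C2 bears the nitrophenyl ring and a double bond to the terminal carbon C5. In the product, O7 stands on C5 and on S3, S3 keeps its methyl group, and the double bond lies between C2 and C8. The bond C5-O7 forms and C8-S3 breaks. C2-C8 rises to a double bond, C5-C2 drops to a single bond, and S3-O7 drops to a single bond. The reacting atoms C5, C2, C8, S3 and O7 form a ring of five atoms at the transition state.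

What can be said from this alone about the height of the step and the look of its saddle point? The forecaster reasoned that the aryl group on C2 should matter only slightly, since the ring would stay joined to a double bond on both sides. It judged that the barrier would sit near the middle of the range it assumed for this class of reaction. The forecaster expected C5-O7 to be well developed at the saddle point and C8-S3 to be clearly stretched. It concluded that the saddle point would lie around the midpoint, which it called central.

Each of these claims needs its number, and an energy needs a convention. Here energies are given in electronic energy at ωB97M-V/def2-TZVP//B3LYP-D3(BJ)/def2-SVP in the gas phase and a barrier is counted from the reactant at its lowest located minimum, unless something else is named. How high is the climb, then? The calculation arrives at a 25.2 kcal/mol barrier at ωB97M-V/def2-TZVP//B3LYP-D3(BJ)/def2-SVP in the gas phase, in electronic energy, above the reactant at its lowest located minimum. The blind forecast of 22.0 kcal/mol for the barrier in electronic energy above the reactant at its lowest located minimum at ωB97M-V/def2-TZVP//B3LYP-D3(BJ)/def2-SVP in the gas phase turned out 3.2 kcal/mol too low. What of the two sides of the arrow? Their balance is a reaction energy of 0.9 kcal/mol at ωB97M-V/def2-TZVP//B3LYP-D3(BJ)/def2-SVP in the gas phase, in electronic energy, between the reactant and the product, each at its lowest located minimum. Does anything stand between the two ends? The path runs in one stage.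

Now the geometry, beginning with the breaking bond. The optimised structures have C8-S3 at 1.89 Å at the reactant end of the path, then C8-S3 at 2.45 Å at the transition state. The forecast of 2.40 Å for C8-S3 turned out 0.05 Å too short, which counts as a hit. The forming bond needs the same check, and here the computed path has C5-O7 at 1.43 Å at the product end of the path, then C5-O7 at 2.06 Å at the transition state. The forecast of 2.05 Å for C5-O7 turned out 0.01 Å too short, which counts as a hit.

Distances are one measure, and a second one is needed now. In what follows, by bond order is meant the Wiberg bond order in the IAO basis, by charge the IAO charge, at B3LYP-D3(BJ)/def2-SVP. What does the saddle point hold for the two reacting bonds? The calculation shows C5-O7 with a bond order of 0.37 at the transition state and C8-S3 with a bond order of 0.38. What of the bonds around them? Here stand C2-C8 with a bond order of 1.40, C5-C2 with a bond order of 1.43 and S3-O7 with a bond order of 1.16. And the charges in the sulfur-oxygen unit? For sulfur the calculation has 1.03 e on S3 at the reactant end of the path, then 0.68 e on S3 at the transition state. For oxygen the pair is -0.86 e on O7 at the reactant end of the path and -0.69 e on O7 at the transition state.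

One question remains: how far along the path does the saddle point stand? C5-O7 has made 37% of its change in bond order, and C8-S3 has made 53% of its change in bond order. At the transition state, C8-S3 is further along than C5-O7. On average the two forming and breaking bonds stand at 45% of their change in bond order at the transition state, with a synchronicity of 0.82 at the transition state. The blind forecast that the transition state would be central holds: the transition state is central.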